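`CO[B:2](OC)[CH2:7][C:9](c1ccc([N+](=O)[O-])cc1)=[O:8]`

Study notes on this step, reading the drawing before anything else. On the left, boron B2 carries two methoxy groups and the methylene carbon C7, and C7 is bonded to the carbonyl carbon C9, which carries the carbonyl oxygen O8 and a benzene ring with a nitro group para to C9. With labels, the step is `CO[B:2](OC)[CH2:7][C:9](c1ccc([N+](=O)[O-])cc1)=[O:8]>>CO[B:2](OC)[O:8][C:9](c1ccc([N+](=O)[O-])cc1)=[CH2:7]`. The step drawn here, read from left to right, is a 1,3-shift of boron from carbon to oxygen in an alpha-boryl ketone.

Left side first: one neutral molecule, an aryl ketone whose alpha carbon C7 has two hydrogens besides its bonds to B2 and C9. B2 has three neighbours here, one carbon and two oxygens, and the drawing gives it no fourth bond. The nitro group has a formal plus on nitrogen and a formal minus on one of its oxygens, and these cancel.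

Right side: again one neutral molecule, built from the same atoms, so the two sides are isomers and nothing enters or leaves. It is the enol form of the ketone with boron on the enol oxygen. O8 now bridges B2 and C9, and C7 is a methylene end with two hydrogens and one heavy neighbour. All three neighbours of B2 are now oxygens.

The new bond on the product side is B2-O8, and the bond that is gone is B2-C7. In the same step, C9-O8 drops to a single bond and C7-C9 rises to a double bond.

Electronic energies in the gas phase are used throughout; reaction energies are differences between the reactant and the product, each at its lowest located minimum; both levels are run on one set of geometries, from B3LYP-D3(BJ)/def2-SVP. For this step the calculation gives a reaction energy of -13.9 kcal/mol at M06-2X/def2-TZVP and of -10.4 kcal/mol at ωB97M-V/def2-TZVP; the shift is +3.5 kcal/mol. Within the class, over 68 counted steps, the same change of level shifts the reaction energy by +2.8 kcal/mol in the median, by +2.5 kcal/mol to +3.6 kcal/mol in eight of ten; this step is among those counted and lies inside that span. As to a further step of the class, add 2.8 kcal/mol to its reaction energy at M06-2X/def2-TZVP to estimate the one at ωB97M-V/def2-TZVP, usually to within 0.8 kcal/mol (how far that span reaches from its median); that margin is on the change of level alone. Worked on this step, -13.9 kcal/mol plus 2.8 kcal/mol makes -11.1 kcal/mol, against -10.4 kcal/mol at ωB97M-V/def2-TZVP, 0.7 kcal/mol away, inside the margin.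

How often such an estimate holds was counted on some computed cases of the class; for further cases it may hold less often.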